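A: Read off `C[C@:4]1([CH:7]=O)[CH:1]=[CH:5][CH:9]=[C:2]1c1ccccc1Cl>>C[C:4]1=[C:2](c2ccccc2Cl)[CH:9]=[CH:5][C@@H:1]1[CH:7]=O`: C7-C1 has to form and C7-C4 has to break, and those are the two bonds made or lost outright.

B: What is C7 in the reactant?

A: It is the carbon of the formyl group. C4 carries it beside a methyl group, so C4 has four carbon neighbours and no hydrogen.

B: And the ring around C4?

A: It is a five-membered carbon ring, a cyclopentadiene, running C4, C1, C5, C9, C2 and back to C4, with double bonds at C1-C5 and C9-C2. C2 also bears a phenyl ring with a chlorine next to the point of attachment.

B: C1 and C2 both flank C4. Which of them takes the formyl group?

A: C1, the ring carbon that bears a hydrogen. C7 keeps its oxygen and its hydrogen and shifts by one ring position, from C4 to C1.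

B: Then the double bonds cannot stay where they are drawn.

A: They do not. C4-C2 rises to a double bond and C5-C9 rises to a double bond, while C1-C5 drops to a single bond and C9-C2 drops to a single bond.

B: So the product is again a cyclopentadiene?

A: Yes, with C1 now the ring carbon outside the double bonds, holding its hydrogen and the formyl group. C4 keeps the methyl group and C2 keeps the chlorinated phenyl ring.

B: Six bonds change in the same step, and C7 has to cross from C4 to C1. What does that crossing cost?

A: Each number in a solvent rests on single points at the gas-phase geometries, in electronic energy at B3LYP-D3(BJ)/def2-SVP, and is set against the gas phase; the barrier is counted from the minimum at the reactant end of the path; up to 0.5 kcal/mol counts as about the same.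

B: The saddle point in question joins the reactant with C7 on C4 to the product with C7 on C1.

A: For that shift the calculation finds a barrier of 12.3 kcal/mol in the gas phase.

B: With the conductor-like model, acetonitrile raises the barrier by 0.6 kcal/mol; toluene raises it by 0.3 kcal/mol: the second counts as about the same as in the gas phase.

A: With SMD, acetonitrile raises the barrier by 0.3 kcal/mol; toluene leaves it unchanged to the tenth of a kcal/mol: both count as about the same as in the gas phase.

B: Which of the two continuum models is used, the conductor-like one or SMD, moves the barrier by no more than 0.5 kcal/mol for either solvent.

A: By charge is meant the IAO charge.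

B: The labelled atoms are the ring carbons C4, C1, C5, C9 and C2 and the formyl carbon C7, and at them C7-C1 forms, C7-C4 breaks, C4-C2 and C5-C9 rise to double bonds, and C1-C5 and C9-C2 drop to single bonds.

A: Signs aside, the labelled atoms bear about as much charge at the transition state as at the reactant end of the path.

B: In every 100 steps computed alike whose labelled atoms bear about as much charge, signs aside, at the transition state, acetonitrile in the conductor-like model lowers the barrier in 46, raises it in 18 and leaves it about the same in 36: this step belongs to the 18 with the higher barrier; in SMD acetonitrile leaves this step's barrier about the same.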